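Two new bonds and one broken bond are what this step asks for, and all of them can be read off the drawing: `C[C:4]#[CH:9].Cl[B:5](c1ccccc1)[Cl:2]>>C/[C:4](=[CH:9]/[Cl:2])[B:5](Cl)c1ccccc1`. C4-B5 forms, C9-Cl2 forms, and B5-Cl2 breaks. As drawn, from left to right, this step is a haloboration of an alkyne, boron and the halogen adding to one side over four centres.

On the left side, the end carbon C9 of the alkyne carries a hydrogen, the inner carbon C4 carries the methyl group, and B5 holds a phenyl ring and two chlorines, one of them Cl2. On the right side, B5 keeps the phenyl ring and its other chlorine and is bonded to C4, while Cl2 is bonded to C9. The triple bond C4-C9 of the alkyne is drawn as a double bond in the product.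

Anyone planning this chemistry wants a barrier, and a barrier for this step comes at some level of theory. Here the saddle point and the minima on both sides were optimised at B3LYP-D3(BJ)/def2-SVP in gas phase, and B3LYP/def2-SVP and ωB97M-V/def2-TZVP are single points on those geometries. How high is the barrier? How much does the number shift from one level to the next, and in which direction? And where does the product lie against the starting molecules?

Unless something else is named, barriers are counted from the separated molecules and given in electronic energy, in the gas phase, at B3LYP-D3(BJ)/def2-SVP.

Start with the shifts. At B3LYP-D3(BJ)/def2-SVP, in electronic energy, the D3(BJ) dispersion term lowers the barrier, counted from the separated molecules, by 8.4 kcal/mol. For the remaining level, going from B3LYP-D3(BJ)/def2-SVP to ωB97M-V/def2-TZVP//B3LYP-D3(BJ)/def2-SVP, in electronic energy in the gas phase, raises the barrier, counted from the separated molecules, by 2.9 kcal/mol.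

Now the barrier itself, the number a planner writes down. The calculation puts the step at an 18.2 kcal/mol barrier above the separated molecules, in electronic energy at B3LYP-D3(BJ)/def2-SVP in the gas phase. Next in line is a 26.6 kcal/mol barrier above the separated molecules, in electronic energy at B3LYP/def2-SVP//B3LYP-D3(BJ)/def2-SVP in the gas phase. The third figure for the step is a 21.1 kcal/mol barrier above the separated molecules, in electronic energy at ωB97M-V/def2-TZVP//B3LYP-D3(BJ)/def2-SVP in the gas phase.

That leaves the other end of the path, the product set against the starting molecules. The step comes out with a -15.3 kcal/mol reaction energy between the separate, relaxed molecules of the two sides, in electronic energy at B3LYP-D3(BJ)/def2-SVP in the gas phase. Next in line stands a -8.7 kcal/mol reaction energy between the separate, relaxed molecules of the two sides, in electronic energy at B3LYP/def2-SVP//B3LYP-D3(BJ)/def2-SVP in the gas phase. The third figure for the same comparison is a -12.5 kcal/mol reaction energy between the separate, relaxed molecules of the two sides, in electronic energy at ωB97M-V/def2-TZVP//B3LYP-D3(BJ)/def2-SVP in the gas phase.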